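`c1(cc2c([c:4]([n:8]1)[NH:3][C:5]([CH2:6][CH3:1])=[O:7])cccc2)-c1ccccn1`

This molecule has two ring systems, an isoquinoline and a pyridine, and a single bond joins them. The pyridine is attached through the carbon next to its own nitrogen, and that bond lands on an isoquinoline carbon bonded to ring nitrogen N8.

`c1(cc2c([c:4]([n:8]1)[NH:3][C:5]([CH2:6][CH3:1])=[O:7])cccc2)-c1ccccn1`

On the other side of N8 lies ring carbon C4, which is also bonded to a carbon of the fused benzene ring. C4 carries the side chain. N3 is bonded to C4, to H3 and to the carbonyl carbon C5. C5 holds O7 and an ethyl group, attached through C6, which ends at C1.

What happens here is a turn around the bond from carbon to nitrogen of an N-aryl amide. The bond that turns is C5-N3, with the carbonyl group on one end and the isoquinoline on the other.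

The source of the geometries and energies is OrbMol v2, which is a neural network potential. The drawing leaves several questions open. Which atom sits on the side of O7 at each end of the path? How far does C5-N3 stretch on the way over? Does N3 keep its three bonds in one plane? Does the ethyl group stay put, and does the isoquinoline turn about N3-C4? How high is the top, and do the two ends differ in energy?

H3 and C4 trade places: H3 is on the side of O7 at the start, C4 at the end. The torsion O7-C5-N3-H3 goes from about 5° at the start to 85° at the saddle point and to about -160° at the end. The dihedral angle O7-C5-N3-C4 passes from about -175° at the start to -59° at the saddle and to about -10° at the end. C5-N3 moves from 1.39 Å through 1.45 Å in the transition state to 1.38 Å. At the saddle point the sum of the three bond angles at N3 comes to about 350°; it is 360° at the start and 352° at the end.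

The group joined through C6-C5 turns as well. The dihedral angle C1-C6-C5-O7 passes from about 80° through -3° at the saddle point to about 15°. A turn about N3-C4 comes with the motion. The twist about N3-C4 (zero when flat) reads about 25° in the transition structure, against about 20° at the start and about 60° at the end.

OrbMol v2 imitates ωB97M-V/def2-TZVPD. Now for the energies.

Gas-phase electronic energy is meant, counted from the starting minimum, except where stated. The path passes through a saddle point 11.4 kcal/mol above the start in electronic energy, and the free energy profile gives a barrier of 9.8 kcal/mol in free energy (298 K, one atmosphere, low modes after Grimme). The path started from a single starting conformer. End minus start comes to 0.1 kcal/mol in electronic energy, and the two count as level. In free energy at 298 K the end lies at -0.5 kcal/mol against the start. Only one of the two ways over the top was calculated.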